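How high is the barrier for this step? `Cc1cccc(Nc2ncc3c(n2)C(C)(C)CC[C:4]3=[O:6])c1.[RuH2:3]<-1<-2(<-[P](C)(CC[NH:1]1CC[P]2(C)C)C)<-[C-]#[O+]>>Cc1cccc(Nc2ncc3c(n2)C(C)(C)CC[C@@H:4]3[O-:6])c1.[RuH+:3]<-1<-2(<-[C-]#[O+])<-[P](C)(C)CC[NH:1]2CC[P]1(C)C`. The step is the shift of a hydride from a pincer complex of ruthenium to a carbonyl group, as far as the ion pair. The two molecules form a single complex at the start. The origin of both geometries and energies is the neural network potential OrbMol v2. The ketone C4-O6 belongs to a six-membered ring that also holds a gem-dimethyl carbon and is fused to a pyrimidine ring with a tolylamino group. The ligands on Ru3 at the start include carbon monoxide and an amine pincer with two dimethylphosphino arms. Ru3 carries H3 and a second hydride. As drawn, C4-H3 forms, and Ru3-H3 breaks.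

The forecaster had the drawing, the kind of step, the method and a note on the starting form, and no number. The forecaster reasoned that the two hydrides on the metal weakened each other's bonds to it, and that the electron-rich phosphine arms largely made up for what the carbon monoxide withdrew, leaving a strong hydride donor. It judged C4 quite electrophilic, as the electron-poor diazine ring stabilised the developing alkoxide and the gem-dimethyl group lay remote. It expected H1 to hydrogen-bond to O6 as charge built, and it judged that this help kept the barrier modest, even counting the loss of any initial association. It reasoned that the ions stayed in contact, with the alkoxide held by H1 and by attraction to the cationic, five-coordinate metal, while the new carbon-hydrogen bond repaid much of the cost. With no metal-oxygen bond formed, it expected the ion pair to lie slightly uphill. From that it placed the saddle point somewhat late along the transfer but still loose.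

Now to the calculation. C4-H3 is 1.56 Å at the saddle, and at the saddle point Ru3-H3 reads 1.76 Å. The guess for C4-H3 in the transition structure, 1.60 Å, ended up 0.04 Å too long, and on Ru3-H3 in the transition state the forecaster named 1.88 Å, which is 0.12 Å too long. O6···H1 measures 1.94 Å at the transition state, and at the saddle point the angle N1-H1-O6 comes to 147°. N1-H1 measures 1.03 Å at the saddle point, and O6-C4 is 1.26 Å in the transition structure. At the saddle point Ru3-N1 stands at 2.18 Å, and at the transition state the angle Ru3-H3-C4 comes to 145°. At the end H3 still bridges to Ru3, though no bond is drawn. H1 stays on N1, and at the end it holds O6 in an ion pair, and its own move was not followed. No bond lengths are given for the start and the end, as too few were checked.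

OrbMol v2 aims to copy ωB97M-V/def2-TZVPD, and a small network trained at that level on similar steps corrected its electronic energies. Zero-point energy is left out of the electronic energies, while a hydrogen moves in this step. Energies are gas-phase electronic energy, counted from the starting minimum. The step climbs over a barrier of 10.5 kcal/mol. The barrier counts from a single conformer and arrangement of the partners, and a lower one is not ruled out. On the barrier the forecaster gave 9.0 kcal/mol, which is 1.5 kcal/mol too low. The step ends 7.4 kcal/mol above its start. The profile leaves 3.1 kcal/mol for the reverse step. For end minus start the forecast came to 3.0 kcal/mol, 4.4 kcal/mol too low.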